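A: The bonds to make and break, as drawn in `CC[C:8](CC=O)([CH2:6]C)[Se@@:3](C)=[O:9]>>CC/[C:8](CC=O)=[CH:6]/C.C[Se:3][OH:9]`: H6-O9 forms, H6-C6 breaks, C8-Se3 breaks.

B: And what remains on each side?

A: C6-C8 rises to a double bond, and Se3-O9 drops to a single bond. Se3 leaves with its methyl group and O9, and O9 now carries the former H6. The aldehyde group on the chain at C8 stays as drawn.

B: So the hydrogen passes from carbon to the oxygen on selenium, and the carbon-selenium bond is lost in the same step. What do we call that?

A: The step drawn here, read from left to right, is a selenoxide syn elimination.

B: Where does the geometry come from?

A: The saddle point and the minima on both sides were optimised at B3LYP-D3(BJ)/def2-SVP in gas phase. Every other level is a single point on those geometries.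

B: Then two questions are open. How high is the barrier at each level, and what reaction energy does each level give?

A: The level is B3LYP-D3(BJ)/def2-SVP in the gas phase, the energies are given in electronic energy and a barrier is counted from the reactant at its lowest located minimum, unless something else is named. For the geometry's own level, the calculation finds a 17.7 kcal/mol barrier above the reactant at its lowest located minimum, in electronic energy at B3LYP-D3(BJ)/def2-SVP in the gas phase.

B: And the next level, with its own basis set?

A: Its single point yields an 18.9 kcal/mol barrier above the reactant at its lowest located minimum, in electronic energy at B3LYP/6-31G(d)//B3LYP-D3(BJ)/def2-SVP in the gas phase.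

B: Another functional, back on the first basis set?

A: That saddle point carries a 19.6 kcal/mol barrier above the reactant at its lowest located minimum, in electronic energy at PBE0-D3(BJ)/def2-SVP//B3LYP-D3(BJ)/def2-SVP in the gas phase.

B: A third functional on that basis set?

A: Here the computed value is a 23.2 kcal/mol barrier above the reactant at its lowest located minimum, in electronic energy at ωB97X-D/def2-SVP//B3LYP-D3(BJ)/def2-SVP in the gas phase.

B: And the remaining level?

A: It returns a 25.4 kcal/mol barrier above the reactant at its lowest located minimum, in electronic energy at M06-2X/def2-TZVP//B3LYP-D3(BJ)/def2-SVP in the gas phase.

B: Now the two sides of the step, taken as separate molecules.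

A: The geometry's own level has a reaction energy that comes to 0.1 kcal/mol between the separate, relaxed molecules of the two sides, in electronic energy at B3LYP-D3(BJ)/def2-SVP in the gas phase. Next stands a reaction energy that comes to -8.7 kcal/mol between the separate, relaxed molecules of the two sides, in electronic energy at B3LYP/6-31G(d)//B3LYP-D3(BJ)/def2-SVP in the gas phase. Then comes a reaction energy that comes to 3.2 kcal/mol between the separate, relaxed molecules of the two sides, in electronic energy at PBE0-D3(BJ)/def2-SVP//B3LYP-D3(BJ)/def2-SVP in the gas phase. After that we have a reaction energy that comes to -1.2 kcal/mol between the separate, relaxed molecules of the two sides, in electronic energy at ωB97X-D/def2-SVP//B3LYP-D3(BJ)/def2-SVP in the gas phase. The final level brings a reaction energy that comes to -2.7 kcal/mol between the separate, relaxed molecules of the two sides, in electronic energy at M06-2X/def2-TZVP//B3LYP-D3(BJ)/def2-SVP in the gas phase.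

B: Set each barrier against the geometry's own level, in that same order.

A: Starting with the basis-set change, from B3LYP-D3(BJ)/def2-SVP to B3LYP/6-31G(d)//B3LYP-D3(BJ)/def2-SVP the barrier, counted from the reactant at its lowest located minimum, rises by 1.2 kcal/mol (this shift includes the effect of dropping the dispersion correction); both barriers are in electronic energy in the gas phase. Next, from B3LYP-D3(BJ)/def2-SVP to PBE0-D3(BJ)/def2-SVP//B3LYP-D3(BJ)/def2-SVP the barrier, counted from the reactant at its lowest located minimum, rises by 1.9 kcal/mol; both barriers are in electronic energy in the gas phase. Then, from B3LYP-D3(BJ)/def2-SVP to ωB97X-D/def2-SVP//B3LYP-D3(BJ)/def2-SVP the barrier, counted from the reactant at its lowest located minimum, rises by 5.5 kcal/mol; both barriers are in electronic energy in the gas phase. Finally, from B3LYP-D3(BJ)/def2-SVP to M06-2X/def2-TZVP//B3LYP-D3(BJ)/def2-SVP the barrier, counted from the reactant at its lowest located minimum, rises by 7.7 kcal/mol; both barriers are in electronic energy in the gas phase.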